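In the step `C/[C:4](O)=[C:1](\N)[C:7](=[O:5])[NH2:8]>>C[C:4](O)([C:1](N)=[C:7]=[O:5])[NH2:8]`, a carbon-carbon double bond joins C4 and C1 in the reactant. C4 bears a methyl group and a hydroxyl group, and C1 bears an amino group and the carbonyl carbon C7. C7, its oxygen O5 and its nitrogen N8 make up a primary amide group, and that amide group stands directly on the double bond at C1. A class means here the same pattern of bonds that form, break or change their order, between the same elements; its members are steps of two public data sets, computed anew.

Reactant and product are neutral and have the same composition, and the step is the rearrangement of a single molecule. The atom that changes its carbon partner is N8, which enters the step bonded to C7 and carrying two hydrogens. C7-N8 breaks and C4-N8 forms: one bond is lost and one is made, and the amino group passes from one end of the three-carbon chain C4, C1, C7 to the other. In the same step C1-C4 drops to a single bond, and C7-C1 rises to a double bond. C7-O5 is drawn as a double bond on both sides of the reaction. The methyl and hydroxyl groups remain on C4, the amino group remains on C1, and N8 keeps both of its hydrogens. At the saddle point, C4, C1, C7 and N8 form a four-membered ring, and C7-O5 lies outside this ring. The product is a ketene: C1 and C7 are doubly bonded, C7 is doubly bonded to O5, and C1 bears the amino group. C4 is now a saturated carbon bearing the methyl group, the hydroxyl group, the amino group of N8 and C1.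

Both barriers are electronic energies in the gas phase, counted from the minimum at the reactant end of the path, on geometries from B3LYP-D3(BJ)/def2-SVP. At B3LYP/def2-SVP this step's barrier is 53.9 kcal/mol, at B3LYP-D3(BJ)/def2-SVP 53.7 kcal/mol: a move by -0.2 kcal/mol. For that change the class's median is -0.4 kcal/mol over 181 steps computed alike; eight of ten lie between -1.1 kcal/mol and +0.1 kcal/mol; this step lies inside that span. The class's median move, -0.4 kcal/mol, is small: what counts on a next step of this class computed alike is the allowance: the barrier at B3LYP/def2-SVP with the median added came within 0.7 kcal/mol of the barrier at B3LYP-D3(BJ)/def2-SVP in eight of ten or more of these steps. This step's own sum, 53.5 kcal/mol, misses its barrier at B3LYP-D3(BJ)/def2-SVP by 0.2 kcal/mol: within the allowance; taken as it is, the barrier at B3LYP/def2-SVP misses that at B3LYP-D3(BJ)/def2-SVP by 0.2 kcal/mol; this step is itself among the 181 steps counted.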